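`C[S:8]C.CC[CH:1](CC)[Br:9]`

At the reactant end of the path, S8 and C1 stand in separate molecules. One partner is the sulfide `C[S:8]C`, in which S8 is neutral and carries two methyl groups. The other is the alkyl halide `CC[CH:1](CC)[Br:9]`, in which C1 carries one hydrogen, two ethyl groups and Br9. The change under discussion is drawn as `C[S:8]C.CC[CH:1](CC)[Br:9]>>CC[CH:1](CC)[S+:8](C)C.[Br-:9]`. The step drawn here, read from left to right, is a bimolecular alkylation of a sulfide by an alkyl halide to a sulfonium salt.

Reading the drawing from left to right, two bonds are at stake: S8-C1 forms and C1-Br9 breaks. Every other bond stays as drawn. The methyl groups remain on S8, and the two ethyl groups and the hydrogen remain on C1. The carbon chain of the alkyl halide, five carbons long, is the same on both sides of the arrow. On the right, S8 has three carbon neighbours and a formal positive charge, and Br9 stands alone as the bromide anion with a formal negative charge. Two neutral molecules thus become a pair of ions. Distances and energies lie outside the drawing, and for this single case they come from the calculation.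

For all that comes next, the level is B3LYP-D3(BJ)/ma-def2-SVP (with p functions on hydrogen) in a conductor-like polarizable continuum model of acetonitrile and the energies are given in electronic energy, unless something else is named; a barrier is counted from the complex of the two partners; the geometries were optimised in that medium too. Where bonds are graded, the bond orders are of Wiberg's kind, in the IAO basis. The path runs in one stage.

At a point near the start of the stretch in which the bonds change, what are the distances S8-C1 and C1-Br9, and what energy does the pair carry there? At 3% of the stretch of the path in which the bonds change the electronic energy at B3LYP-D3(BJ)/ma-def2-SVP (with p functions on hydrogen) in a conductor-like polarizable continuum model of acetonitrile is 5.2 kcal/mol above the complex of the two partners, with S8-C1 at 3.23 Å (bond order 0.02), C1-Br9 at 2.22 Å (0.80).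

Where does the transition state lie? The transition state comes at 48% of the stretch of the path in which the bonds change. Judged by how far the bond changes have come at the transition state, 47% on average (under 40% early, over 60% late), the transition state is central; the per cent of the stretch says where it lies on the way, which is another measure.

How high is the barrier for the exchange of Br9 for S8 at C1? The calculation gives a barrier in electronic energy above the complex of the two partners at B3LYP-D3(BJ)/ma-def2-SVP (with p functions on hydrogen) in a conductor-like polarizable continuum model of acetonitrile that comes to 14.4 kcal/mol. Beside that figure stands a barrier in electronic energy above the complex of the two partners at ωB97M-V/def2-TZVP//B3LYP-D3(BJ)/ma-def2-SVP (with p functions on hydrogen) in a conductor-like polarizable continuum model of acetonitrile that comes to 20.7 kcal/mol.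

And what do S8-C1 and C1-Br9 look like at the midpoint of that stretch? At 50% of the stretch of the path in which the bonds change the electronic energy at B3LYP-D3(BJ)/ma-def2-SVP (with p functions on hydrogen) in a conductor-like polarizable continuum model of acetonitrile is 14.5 kcal/mol above the complex of the two partners, with S8-C1 at 2.69 Å (bond order 0.30), C1-Br9 at 2.77 Å (0.29).

The point at 50% of that stretch is not the path's end: its energy stands 21.8 kcal/mol above the minimum at the product end of the path. The computed step carries a -7.3 kcal/mol reaction energy in electronic energy between the minima at the two ends of the path at B3LYP-D3(BJ)/ma-def2-SVP (with p functions on hydrogen) in a conductor-like polarizable continuum model of acetonitrile.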